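The bonds to be made and broken stand in the drawing `[H]/N=[CH:6]\[NH:1][C:7](O)=[O:4]>>[H]/N=[CH:6]\[O:4]/[C:7](O)=[N:1]/[H]`: C6-O4 has to be made and N1-C6 has to be broken. Sorted by what happens to the bonds, this step stands with steps that start from one molecule, from two public data sets, recomputed alike, in which likewise a carbon-oxygen bond forms, a carbon-nitrogen bond breaks, a carbon-nitrogen single bond becomes a double bond and a carbon-oxygen double bond becomes a single bond. The class takes in which changing bonds share an atom and leaves out all else in a structure; in size the members go up to 10 non-hydrogen atoms.

What is the reactant? It is a carbamic acid: C7 bears a hydroxyl group, a double bond to O4 and a single bond to N1. N1 bears one hydrogen and links C7 to C6. C6 bears one hydrogen and a double bond to a nitrogen that carries a hydrogen of its own.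

Where does C6 end up? It passes from N1 to O4, the carbonyl oxygen on C7, within the one molecule. N1-C7 rises to a double bond, and C7-O4 drops to a single bond. At the saddle point C6, N1, C7 and O4 form a ring of four atoms.

What is new in the product? O4 now bridges C6 and C7, C6 bears O4 in place of N1, and N1 bears its hydrogen and a double bond to C7.

Gas phase, electronic energies, barriers from the minimum at the reactant end of the path; the geometries come from B3LYP-D3(BJ)/def2-SVP.

This step's barrier reads 58.8 kcal/mol at B3LYP/def2-SVP and 59.0 kcal/mol at B3LYP-D3(BJ)/def2-SVP, a move by +0.2 kcal/mol. Its class, 122 steps computed alike, has a median of +0.3 kcal/mol for that change, with eight of ten from -0.5 kcal/mol to +1.0 kcal/mol: this step lies inside that span. A small median move, +0.3 kcal/mol: what counts on a next step of this class computed alike is the allowance, 0.8 kcal/mol around the barrier at B3LYP/def2-SVP with the median added: it held in eight of ten or more of these steps. On this step itself the barrier at B3LYP/def2-SVP lies 0.2 kcal/mol from the one at B3LYP-D3(BJ)/def2-SVP; the median added brings it to 59.1 kcal/mol, 0.1 kcal/mol away: within the allowance. The 122 steps counted include this step.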